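The groups at the reacting atoms can be read straight from the drawing: `O=[C:4]=[C:2](F)F.FC(F)(F)[C:7]#[C:1]Oc1ccccc1>>O=[C:4]1[C:2](F)(F)[C:1](Oc2ccccc2)=[C:7]1C(F)(F)F`.

The step drawn here, read from left to right, is a [2+2] cycloaddition of a ketene with an alkyne to a cyclobutenone.

What does the ketene `O=[C:4]=[C:2](F)F` bring to the step? It brings a chain of two carbon atoms with an oxygen at one end, C4 being double-bonded both to that oxygen and to C2. C2 carries two fluorine atoms, and C4 carries no group beyond the oxygen.

What does the alkyne `FC(F)(F)[C:7]#[C:1]Oc1ccccc1` bring? C7 carries a trifluoromethyl group, and C1 carries a phenoxy group, bonded through its oxygen. None of the four carbon atoms C2, C4, C7 and C1 carries a hydrogen atom.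

What stands on the other side of the arrow? The two molecules have become one, the cyclobutenone `O=C1C(C(F)(F)F)=C(Oc2ccccc2)C1(F)F`. Its small ring has four carbon atoms, one of them a carbonyl carbon, and the phenyl ring hangs from that ring through an oxygen.

Which end of the alkyne meets which end of the ketene? C2-C1 forms, a new bond from the carbon with the two fluorine atoms to the carbon with the phenoxy group. C4-C7 forms, a new bond from the carbonyl carbon to the carbon with the trifluoromethyl group.

Which bonds are gone? No link between two atoms is gone. C2-C4 drops to a single bond. C7-C1 is a triple bond on the left of the arrow and a double bond on the right.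

One set of geometries, optimised at B3LYP-D3(BJ)/def2-SVP, serves both levels; the comparison is of electronic energies in the gas phase; each reaction energy is taken between the separate, relaxed molecules of the two sides. For this step the calculation gives a reaction energy of -79.3 kcal/mol at M06-2X/def2-TZVP and of -84.3 kcal/mol at ωB97M-V/def2-TZVP: the reaction energy shifts by -5.0 kcal/mol. Within the class, over 108 counted steps, the median shift is -3.8 kcal/mol, with eight of ten between -4.7 kcal/mol and -2.8 kcal/mol; this step, one of those counted, lies under that span. For a further step in this class, the estimate of the reaction energy at ωB97M-V/def2-TZVP is the value at M06-2X/def2-TZVP less 3.8 kcal/mol, usually to within 1.0 kcal/mol, that span's farthest reach from its median; that margin is on the change of level alone. For this step the rule yields -79.3 kcal/mol less 3.8 kcal/mol, that is -83.1 kcal/mol; at ωB97M-V/def2-TZVP the calculation gives -84.3 kcal/mol, 1.2 kcal/mol away, outside the margin; taken over unchanged, the value at M06-2X/def2-TZVP would lie 5.0 kcal/mol from the one at ωB97M-V/def2-TZVP.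

How often such an estimate holds was counted on some computed cases of the class; for further cases it may hold less often.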